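A: Given `FC(F)(F)[C:4](=[CH2:5])[N-:2][N+:8]#[C:9]c1ccncc1>>FC(F)(F)[C:4]1=[N:2][N:8]=[C:9](c2ccncc2)[CH2:5]1`, what does it cost to turn this open chain into a ring?

B: Start with the name of the step.

A: As drawn, from left to right, this step is a 1,5-electrocyclisation of an N-vinyl nitrile imine.

B: Then read the drawing. Which atoms carry what?

A: C4 bears the trifluoromethyl group and is joined to N2 and to the methylene end, C5. C9 carries the pyridine ring and is triply bonded to N8. The drawing puts a formal minus on N2 and a formal plus on N8, and the product has no formal charges. Its new ring has five atoms.

B: Which bonds change in the drawing?

A: C9-C5 forms. In the same step, C4-C5 drops to a single bond, C9-N8 drops to a double bond and N2-C4 rises to a double bond.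

B: What is open, then? How long is the new bond at the transition state, and what do the two joining atoms do in terms of charge?

A: Take the length. The optimised structure has a C9-C5 distance of 2.37 Å at the transition state, to set beside a C9-C5 distance of 1.50 Å at the product end of the path.

B: And in bond order?

A: Bond orders are Wiberg bond orders in the IAO basis and charges are IAO charges, at B3LYP-D3(BJ)/def2-SVP. The new bond shows a C9-C5 bond order of 0.34 at the transition state, and C9-C5 stands at 29% of its change in bond order.

B: What about the bonds around C4 and those along the nitrogens?

A: Around C4 the calculation has an N2-C4 bond order of 1.33 and a C4-C5 bond order of 1.52. Along the nitrogens stand an N2-N8 bond order of 1.35 and a C9-N8 bond order of 1.99.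

B: Now the charges on the joining atoms.

A: C9 carries a charge of 0.07 e on C9 at the reactant end of the path and a charge of 0.07 e on C9 at the transition state. C5 carries a charge of -0.35 e on C5 at the reactant end of the path and a charge of -0.36 e on C5 at the transition state.

B: Where on the path does this point lie, and is there any intermediate stop?

A: This is an early transition state, and the path runs in one stage.

B: Back to my colleague's opening question, then: what is the price?

A: Unless something else is named, an energy here is a free energy (low modes after Grimme, 1 M) at ωB97M-V/def2-TZVP on geometries from B3LYP-D3(BJ)/def2-SVP in the gas phase and a barrier is counted from the reactant at its lowest located minimum. The climb comes out as a barrier that comes to 15.8 kcal/mol above the reactant at its lowest located minimum, in free energy (low modes after Grimme, 1 M) at ωB97M-V/def2-TZVP//B3LYP-D3(BJ)/def2-SVP in the gas phase.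

B: And where does the step end?

A: At its far end the calculation places a reaction energy that comes to -46.1 kcal/mol between the reactant and the product, each at its lowest located minimum, in free energy (low modes after Grimme, 1 M) at ωB97M-V/def2-TZVP//B3LYP-D3(BJ)/def2-SVP in the gas phase.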